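The reactant end of the path holds two partners, `C=[N+]1CCC(=O)[N-]1` and `C=O`. The whole step is drawn as `O=C1CC[N+:2](=[CH2:6])[N-:4]1.[CH2:7]=[O:1]>>O=C1CC[N:2]2[CH2:6][CH2:7][O:1][N:4]12`. The step drawn here, read from left to right, is a 1,3-dipolar cycloaddition of an azomethine imine to a carbonyl group. This way round is computed here as a rival to the other one; whether partners of these two kinds take it in an experiment is not said here.

The cyclic partner is built on a five-membered ring with two neighbouring nitrogen atoms, two methylene groups and a carbonyl carbon. N2 bears the formal positive charge and a double bond to C6, a methylene carbon outside the ring. N4 bears the formal negative charge and is bonded to N2 and to the carbonyl carbon of the ring. The other partner consists of one carbonyl group: C7 carries two hydrogens and a double bond to O1.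

The labelled product shows what must happen. Two bonds form: C6-C7 between the two carbon atoms of the partners, and N4-O1 between the negatively charged nitrogen and the oxygen. C6-N2 drops to a single bond, and C7-O1 drops to a single bond. The formal charges of the cyclic partner are gone on the right-hand side. The product `O=C1CC[N:2]2[CH2:6][CH2:7][O:1][N:4]12` has two five-membered rings that share both nitrogen atoms. The new ring runs through N2, C6, C7, O1 and N4. The carbonyl group of the old ring is drawn alike on both sides.

Energies and bond orders now enter. What follows is electronic energy at B3LYP-D3(BJ)/def2-SVP in the gas phase wherever nothing else is named, with each barrier counted from the complex of the two partners. Bond orders are Wiberg bond orders in the IAO basis. The pairs to watch along the climb are C6 with C7 and N4 with O1. 26% into the stretch of the path in which the bonds change, the electronic energy at B3LYP-D3(BJ)/def2-SVP in the gas phase stands at 12.6 kcal/mol above the complex of the two partners; C6-C7 is 2.34 Å long (bond order 0.17), N4-O1 is 2.45 Å long (0.07).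

Where does the transition state lie in that stretch? The transition state comes at 58% of the stretch of the path in which the bonds change. How high does it stand? The climb to it amounts to a 21.6 kcal/mol barrier in electronic energy above the complex of the two partners at B3LYP-D3(BJ)/def2-SVP in the gas phase. Beside that figure stands a 24.1 kcal/mol barrier in electronic energy above the complex of the two partners at ωB97M-V/def2-TZVP//B3LYP-D3(BJ)/def2-SVP in the gas phase. How far have the two forming bonds come there? The two forming bonds have made 50% of their change in bond order at the transition state, on average: by that measure (under 40% early, over 60% late) it is central; where it lies on the way, in per cent of the stretch, is another measure.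

The bonds to read at the saddle point itself are again C6-C7 and N4-O1. 58% into the stretch of the path in which the bonds change, the electronic energy at B3LYP-D3(BJ)/def2-SVP in the gas phase stands at 21.6 kcal/mol above the complex of the two partners; C6-C7 is 1.79 Å long (bond order 0.65), N4-O1 is 2.22 Å long (0.27). At 58% of that stretch the path is not yet at its end: the energy there lies 4.3 kcal/mol above the minimum at the product end of the path. The calculation gives a reaction energy of 17.3 kcal/mol in electronic energy between the minima at the two ends of the path at B3LYP-D3(BJ)/def2-SVP in the gas phase.

Do C6-C7 and N4-O1 change at once, or one after the other? Along the path C6-C7 changes before N4-O1. Where along the stretch does each of the two reach the midpoint of its change? C6-C7 is half changed at 49% of the stretch of the path in which the bonds change, and N4-O1 is half changed at 72% of that stretch.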